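Which bonds have to be made and broken between the labelled atoms in `C[C:3]#[N+:8][N-:5][C:4](c1ccc(C(F)(F)F)cc1)=[CH2:7]>>C[C:3]1=[N:8][N:5]=[C:4](c2ccc(C(F)(F)F)cc2)[CH2:7]1`, and how high is the barrier of this step?

The step drawn here, read from left to right, is a 1,5-electrocyclisation of an N-vinyl nitrile imine.

The one bond to be made is C3-C7, and the drawn structures show no bond that has to be broken outright. The remaining drawn changes are changes of bond order along the chain. C4-C7 drops to a single bond. N5-C4 rises to a double bond. C3-N8 is a triple bond in the reactant and a double bond in the product. N5-N8 is drawn as a single bond on both sides.

The reactant is an open chain of five heavy atoms, in the order C3, N8, N5, C4, C7, with C3 and C7 as its two ends. C3 carries a methyl group and is triply bonded to N8. N8 bears a formal positive charge and N5 a formal negative charge, and the two charges cancel, so the molecule as a whole is neutral. N5 carries no hydrogen and has C4 as its other neighbour. C4 bears a phenyl ring with a trifluoromethyl group in the para position, and it is doubly bonded to C7, a terminal methylene group. The aryl ring and the methyl group hold no changing bond.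

The product is an uncharged five-membered ring, closed by the new bond C3-C7. In it C7 is a methylene group between C3 and C4, C3 bears the methyl group, C4 bears the aryl ring, and N8 and N5 carry neither charge nor hydrogen.

Counted from the reactant at its lowest located minimum; in this class one molecule passes through the saddle point; all at B3LYP-D3(BJ)/def2-SVP, geometries and harmonic frequencies too, as an ideal gas at 298.15 K and 1 atm. A Gibbs free energy of activation adds to the electronic barrier the changes in zero-point energy, thermal enthalpy and, times minus the temperature, entropy. 17.5 kcal/mol in electronic energy, 18.0 kcal/mol in free energy: a correction of +0.5 kcal/mol. The entropy term alone comes to +2.0 kcal/mol: a single molecule keeps its translation and nearly all its rotation on the way to the saddle point. In the 99 reactions counted for this class the median correction is +0.7 kcal/mol, four in five from -0.1 kcal/mol to +1.2 kcal/mol; here it lies inside that range. Adding 0.7 kcal/mol to the electronic barrier of each of these reactions gave the one in free energy to within 0.8 kcal/mol in at least four cases in five: the margin to keep. 17.5 kcal/mol plus 0.7 kcal/mol makes 18.2 kcal/mol; computed: 18.0 kcal/mol; the gap, 0.2 kcal/mol, lies inside the margin.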